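`CC[C@@:7]1(C2CCCC2)[CH2:6][C:1](=O)[O:5]1>>CC[C:7](C1CCCC1)=[CH2:6].O=[C:1]=[O:5]`

`CC[C@@:7]1(c2ccccc2F)[CH2:6][C:1](=O)[O:5]1>>CC[C:7](c1ccccc1F)=[CH2:6].O=[C:1]=[O:5]`

Taken from left to right as drawn, each of the two reactions is a loss of carbon dioxide from a beta-lactone ([2+2] cycloreversion to an alkene).

Both the cyclopentyl member and the 2-fluorophenyl member start from a four-membered ring made of C7, C6, C1 and O5, with a carbonyl oxygen on C1, an ethyl group on C7, and C6 as a ring methylene. On the right-hand side, each reaction has two separate molecules: an alkene and carbon dioxide. In both reactions the C6-C1 bond breaks and the C7-O5 bond breaks. The C6-C7 bond rises to a double bond, giving the alkene a methylene end at C6. The O5-C1 bond rises to a double bond as well, and C1 ends up in carbon dioxide, double-bonded to O5 and to the carbonyl oxygen.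

The one group that is changed stands on C7, beside the ethyl group: a cyclopentyl ring in the cyclopentyl member, a 2-fluorophenyl ring in the 2-fluorophenyl member. On the left-hand side, its carbon neighbour C7 is a ring atom bonded to O5; on the right-hand side, C7 is an alkene carbon. On both sides the group stands directly on an atom whose bonds change. Its fluorine stands on the ring carbon next to the one bonded to C7, off the atoms whose bonds change.

For both members the reaction energy is taken between the separate, relaxed molecules of the two sides, right-hand side less left-hand side; a difference of 1.0 kcal/mol or less is too close to call; above that, the lower reaction energy is the more negative or less positive one; the four numbers rest on the structures optimised at B3LYP-D3(BJ)/def2-SVP; gas phase and electronic energy are common to the four reaction energies.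

At B3LYP-D3(BJ)/def2-SVP the cyclopentyl member shows a reaction energy of -4.5 kcal/mol, the 2-fluorophenyl member one of -5.9 kcal/mol: the 2-fluorophenyl member is lower in reaction energy by 1.4 kcal/mol.

For the reaction energy at B3LYP-D3(BJ)/def2-TZVP the calculation returns -10.5 kcal/mol for the cyclopentyl member and -12.2 kcal/mol for the 2-fluorophenyl member: a difference of 1.7 kcal/mol, and the 2-fluorophenyl member lies lower.

Subtracting the cyclopentyl member's reaction energy from the 2-fluorophenyl member's gives the energy of a formal exchange: the 2-fluorophenyl member's reaction forwards, the cyclopentyl member's backwards.

The shifts from B3LYP-D3(BJ)/def2-SVP to B3LYP-D3(BJ)/def2-TZVP are -6.0 kcal/mol (the cyclopentyl member) and -6.3 kcal/mol (the 2-fluorophenyl member); with its sign, the difference is -1.4 kcal/mol before and -1.7 kcal/mol after the change, 0.3 kcal/mol apart.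

For this class the count runs over 196 pairs, which draw on 106 reactions: the median sizes are 5.7 kcal/mol for the shift of a reaction energy and 0.3 kcal/mol for the change of a difference; in eight pairs out of ten the change stays at 0.6 kcal/mol or less; a lower member can be named at B3LYP-D3(BJ)/def2-SVP in 140 pairs: at B3LYP-D3(BJ)/def2-TZVP the same member is lower in 133, the other in none, and the call is too close in 7; the pairs counted for the class include this pair.

For a pair of the class that was not counted, take the difference at B3LYP-D3(BJ)/def2-TZVP to be its value at B3LYP-D3(BJ)/def2-SVP: within 0.6 kcal/mol of that value eight times out of ten; of the 140 ranked pairs the ranking survives in 133; one reaction energy alone shifts by 5.7 kcal/mol in the median, at least double the 0.3 kcal/mol of a difference; agreement between the two settings is counted; the accuracy of either level is a separate matter.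

The rule, applied to this pair, misses by 0.3 kcal/mol, within the 0.6 kcal/mol allowed; and the 2-fluorophenyl member keeps the lower reaction energy from B3LYP-D3(BJ)/def2-SVP to B3LYP-D3(BJ)/def2-TZVP.

How often such an estimate holds was counted on some computed cases of the class; for further cases it may hold less often.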